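`C/[N:5]=[N+:8](/C)[O-:4].CO[CH:6]=[CH2:3]`

Two bonds have to be made in this step: N5-C3 forms and O4-C6 forms. Two double bonds give way: N5-N8 drops to a single bond, and C3-C6 drops to a single bond.

The partners are `C/[N:5]=[N+:8](/C)[O-:4]` and `CO[CH:6]=[CH2:3]`. In the first, O4 and a methyl group are bonded to N8, and the other nitrogen, N5, carries a methyl group of its own. In the second, C6 carries the methoxy group and C3 is the methylene end. The drawn product, `CO[C@@H:6]1[O:4][N:8](C)[N:5](C)[CH2:3]1`, has a five-membered ring running through C6, O4, N8, N5 and C3.

At the saddle point the reacting atoms form a ring of five atoms, and the shape is endo. That saddle point and the minima on both sides were optimised at B3LYP-D3(BJ)/def2-SVP. Every other level met below is a single point on those geometries.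

Three questions are open. How high is the barrier at each level? What reaction energy does each level give? And how far does each single point stand from the geometry's own level?

Start with the barrier. Barriers are counted from the separated molecules; unless something else is named they are given in electronic energy, in the gas phase, at B3LYP-D3(BJ)/def2-SVP. For this step the calculation arrives at a barrier in electronic energy above the separated molecules at B3LYP-D3(BJ)/def2-SVP in the gas phase that comes to 22.4 kcal/mol. Exchanging the basis set on those geometries gives a barrier in electronic energy above the separated molecules at B3LYP-D3(BJ)/6-31G(d)//B3LYP-D3(BJ)/def2-SVP in the gas phase that comes to 21.5 kcal/mol. A second functional is then tried on two basis sets. On the same geometries, the first basis set brings a barrier in electronic energy above the separated molecules at M06-2X/6-311+G(d,p)//B3LYP-D3(BJ)/def2-SVP in the gas phase that comes to 26.8 kcal/mol, and the other brings a barrier in electronic energy above the separated molecules at M06-2X/def2-TZVP//B3LYP-D3(BJ)/def2-SVP in the gas phase that comes to 29.2 kcal/mol. A third functional yields a barrier in electronic energy above the separated molecules at PBE0-D3(BJ)/def2-TZVP//B3LYP-D3(BJ)/def2-SVP in the gas phase that comes to 26.6 kcal/mol. The fourth functional gives a barrier in electronic energy above the separated molecules at ωB97X-D/def2-TZVP//B3LYP-D3(BJ)/def2-SVP in the gas phase that comes to 31.2 kcal/mol.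

That settles the barriers, and the next question concerns the two ends of the step. What separates the reactants from the ring product? The geometry's own level has a reaction energy in electronic energy between the separate, relaxed molecules of the two sides at B3LYP-D3(BJ)/def2-SVP in the gas phase that comes to -17.8 kcal/mol. The exchanged basis set gives a reaction energy in electronic energy between the separate, relaxed molecules of the two sides at B3LYP-D3(BJ)/6-31G(d)//B3LYP-D3(BJ)/def2-SVP in the gas phase that comes to -19.6 kcal/mol. The second functional brings a reaction energy in electronic energy between the separate, relaxed molecules of the two sides at M06-2X/6-311+G(d,p)//B3LYP-D3(BJ)/def2-SVP in the gas phase that comes to -22.8 kcal/mol, and on its other basis set it brings a reaction energy in electronic energy between the separate, relaxed molecules of the two sides at M06-2X/def2-TZVP//B3LYP-D3(BJ)/def2-SVP in the gas phase that comes to -20.8 kcal/mol. The third functional yields a reaction energy in electronic energy between the separate, relaxed molecules of the two sides at PBE0-D3(BJ)/def2-TZVP//B3LYP-D3(BJ)/def2-SVP in the gas phase that comes to -18.5 kcal/mol. The fourth gives a reaction energy in electronic energy between the separate, relaxed molecules of the two sides at ωB97X-D/def2-TZVP//B3LYP-D3(BJ)/def2-SVP in the gas phase that comes to -16.8 kcal/mol.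

The last question takes the barriers one level at a time, in the same order. For the exchanged basis set, in electronic energy in the gas phase, the change from B3LYP-D3(BJ)/def2-SVP to B3LYP-D3(BJ)/6-31G(d)//B3LYP-D3(BJ)/def2-SVP moves the barrier, counted from the separated molecules, by 1.0 kcal/mol, which counts as about the same. Turning to the second functional, in electronic energy in the gas phase, the change from B3LYP-D3(BJ)/def2-SVP to M06-2X/6-311+G(d,p)//B3LYP-D3(BJ)/def2-SVP raises the barrier, counted from the separated molecules, by 4.4 kcal/mol. On its other basis set, in electronic energy in the gas phase, the change from B3LYP-D3(BJ)/def2-SVP to M06-2X/def2-TZVP//B3LYP-D3(BJ)/def2-SVP raises the barrier, counted from the separated molecules, by 6.8 kcal/mol. With the third functional, in electronic energy in the gas phase, the change from B3LYP-D3(BJ)/def2-SVP to PBE0-D3(BJ)/def2-TZVP//B3LYP-D3(BJ)/def2-SVP raises the barrier, counted from the separated molecules, by 4.1 kcal/mol. With the fourth, in electronic energy in the gas phase, the change from B3LYP-D3(BJ)/def2-SVP to ωB97X-D/def2-TZVP//B3LYP-D3(BJ)/def2-SVP raises the barrier, counted from the separated molecules, by 8.7 kcal/mol.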